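`C[C:4](C)(C)[C@H:9](N)[CH2:8][O:7]N`

The ring of atoms in which the bonds change exists at the saddle point and holds four atoms: C4, C9, O7 and C8. The step as drawn: `C[C:4](C)(C)[C@H:9](N)[CH2:8][O:7]N>>C[C:4](C)(C)[CH2:8][C@H:9](N)[O:7]N`. What changes in this step is this: a carbon-carbon bond forms, a carbon-oxygen bond forms, a carbon-carbon bond breaks and a carbon-oxygen bond breaks; the class of this step holds steps that start from one molecule, taken from two public data sets and computed anew, that share one pattern of such changes with it. For the class it counts which bonds change and which of them share an atom, nothing else in the molecule; no member has more than 10 non-hydrogen atoms.

Reactant, atom by atom. C4 is the quaternary carbon of a tert-butyl group: it carries three methyl groups and no hydrogen, and its fourth bond goes to C9. C9 is the stereocentre, bearing an amino group and one hydrogen, and it is joined to C8. C8 is a methylene carbon whose other bond goes to O7. O7 carries a terminal amino nitrogen, which makes an aminooxy end. The molecule has nine non-hydrogen atoms, two of them nitrogen and one oxygen, and no formal charge.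

Now the changes. C4-C9 breaks, which takes the tert-butyl group off C9. C8-O7 breaks, which takes the aminooxy end off C8. C4-C8 forms and C9-O7 forms, so the two neighbouring carbons exchange their substituents. New in the product: C8 is a methylene carbon bearing the tert-butyl group, and C9 bears the aminooxy oxygen beside its amino group, with nitrogen and oxygen now on one carbon.

The two barriers are taken from the minimum at the reactant end of the path; one level serves throughout, B3LYP-D3(BJ)/def2-SVP in the gas phase, for geometries and harmonic frequencies too; in this class one molecule passes through the saddle point. The energy that vibrations keep at absolute zero, the zero-point energy, differs between starting point and saddle point: that difference is added to the electronic barrier. This step's barrier is 84.6 kcal/mol in electronic energy and 79.9 kcal/mol with zero-point energy: a correction of -4.7 kcal/mol. Over 92 counted steps of the class: a median correction of -4.3 kcal/mol, -5.2 kcal/mol to -3.1 kcal/mol for four in five; this step's correction lies inside that range. An estimate for a further step of the class: its electronic barrier with 4.3 kcal/mol taken off, give or take 1.2 kcal/mol; at least four counted steps in five bear that out. 84.6 kcal/mol less 4.3 kcal/mol leaves 80.3 kcal/mol; computed: 79.9 kcal/mol; the gap, 0.4 kcal/mol, lies inside the margin. With the geometries unchanged, a better level, ωB97M-V/def2-TZVP, gives this step an electronic barrier of 92.9 kcal/mol.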